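Note to self, on one saddle point and the several numbers that get called its barrier.

Start with the drawing: `C1CC1[N+:2](=[CH2:1])[O-:8].C/[CH:4]=[CH:6]/C(F)(F)F>>C[C@@H:4]1[CH2:1][N:2](C2CC2)[O:8][C@H:6]1C(F)(F)F`. On the left, N2 carries the cyclopropyl group and the formal positive charge, O8 the formal negative charge, and C1 is a bare methylene end. In the alkene, C4 bears the methyl group and C6 bears the trifluoromethyl group, and the two groups stand trans across the C4-C6 double bond. Now the right side. The methylene end C1 is joined to C4, the carbon with the methyl group. O8 is joined to C6, the carbon with the trifluoromethyl group. Two bonds form: C1-C4 and O8-C6. C1-N2 and C4-C6 each drop to a single bond. C4 and C6 come out as stereocentres in the new ring.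

The step drawn here, read from left to right, is a 1,3-dipolar cycloaddition of a nitrone to an alkene.

In the calculation, the transition state is exo, with methyl as the reference group.

So what is open? How high is the saddle point? From which starting point is that height counted? With the geometries held fixed, how does the height depend on the level? And where does the path end?

Convention for everything below: unless something else is named, an energy here is an electronic energy at ωB97M-V/def2-TZVP on geometries from B3LYP-D3(BJ)/def2-SVP in the gas phase and a barrier is counted from the separated molecules. On that footing the step has a barrier of 16.4 kcal/mol at ωB97M-V/def2-TZVP//B3LYP-D3(BJ)/def2-SVP in the gas phase, in electronic energy, above the separated molecules.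

Two partners offer two starting points: the separated molecules, and the complex they form, a minimum at the reactant end of the path. The same saddle point, read from that complex, has a barrier of 19.4 kcal/mol at ωB97M-V/def2-TZVP//B3LYP-D3(BJ)/def2-SVP in the gas phase, in electronic energy, above the complex of the two partners. The two zeros can also be compared at the level that produced the geometries. Counted from the complex of the two partners the barrier in electronic energy at B3LYP-D3(BJ)/def2-SVP in the gas phase is 5.5 kcal/mol higher than counted from the separated molecules. The depth of the complex is no sharp number here: in a double-zeta basis close partners borrow each other's basis functions, and that lowers both the complex and the transition state by a few kcal/mol against the separated molecules.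

Next, keep every structure as it is and swap only the method for the energy. With the saddle point and the minima on both sides kept as optimised at B3LYP-D3(BJ)/def2-SVP, the barrier in electronic energy above the separated molecules in the gas phase comes to 10.8 kcal/mol at B3LYP-D3(BJ)/def2-SVP, 17.4 kcal/mol at M06-2X/def2-TZVP, 16.1 kcal/mol at ωB97X-D/6-311+G(d,p) and 16.4 kcal/mol at ωB97M-V/def2-TZVP. Now each shift, taken against the level that made the geometries. In electronic energy in the gas phase, the change from B3LYP-D3(BJ)/def2-SVP to M06-2X/def2-TZVP//B3LYP-D3(BJ)/def2-SVP raises the barrier, counted from the separated molecules, by 6.6 kcal/mol. Likewise, in electronic energy in the gas phase, the change from B3LYP-D3(BJ)/def2-SVP to ωB97X-D/6-311+G(d,p)//B3LYP-D3(BJ)/def2-SVP raises the barrier, counted from the separated molecules, by 5.3 kcal/mol.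

Last, the far end of the path, with the ring closed. The step has a reaction energy of -27.3 kcal/mol at ωB97M-V/def2-TZVP//B3LYP-D3(BJ)/def2-SVP in the gas phase, in electronic energy, between the minima at the two ends of the path. The same path shows a reaction energy of -21.7 kcal/mol at B3LYP-D3(BJ)/def2-SVP in the gas phase, in electronic energy, between the minima at the two ends of the path.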